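Notes to self. Start at the reactant end of the path, with the molecule as drawn. The step: `C[C:7](=[CH2:6])[CH2:4][S@:8](C)=[N:3]C(=O)c1cccnc1>>C[C:7]([CH2:6][N:3](C(=O)c1cccnc1)[S:8]C)=[CH2:4]`. As drawn, from left to right, this step is a [2,3] rearrangement of an allyl sulfilimine to an N-allyl sulfenamide.

Left side, atom by atom. S8 carries a methyl group, the methylene carbon C4, and a double bond to N3. N3 carries a carbonyl group, and that carbonyl is joined to a pyridine ring. C4 links S8 to C7. C7 carries a methyl group and a double bond to the methylene end C6. Read along the chain N3, S8, C4, C7, C6: that makes five atoms, and its two ends are the atoms that are joined on the right side.

Right side, same way. N3 now holds three groups: the carbonyl group, S8 and C6. S8 keeps its methyl group and is joined to N3. C7 keeps its methyl group, and C4 is now the methylene end. The carbonyl group and the pyridine ring look the same on both sides.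

So the drawing demands this: C6-N3 forms and C4-S8 breaks. C7-C4 rises to a double bond, and C6-C7 and S8-N3 each drop to a single bond. Three things stay open: how high the path climbs, where on it the transition state stands, and in what order the two drawn sigma changes run.

Here the level is B3LYP-D3(BJ)/def2-SVP in the gas phase, energies are told in electronic energy and a barrier is measured from the minimum at the reactant end of the path, save where something else is named. By bond order is meant the Wiberg bond order in the IAO basis, by charge the IAO charge.

The atoms to watch are C6, N3, C4 and S8. The point at 24% of the stretch of the path in which the bonds change has an electronic energy at B3LYP-D3(BJ)/def2-SVP in the gas phase of 8.0 kcal/mol above the minimum at the reactant end of the path, with 2.65 Å for C6-N3 (bond order 0.07), 2.18 Å for C4-S8 (0.61).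

Do C4-S8 and C6-N3 change together, or one after the other? Along the path C4-S8 changes before C6-N3. C4-S8 has made half of its change by 42% of the stretch of the path in which the bonds change, and C6-N3 has made half of its change by 70% of that stretch. The path has a single stage.

Where does the transition state lie? The transition state lies at 55% of the stretch of the path in which the bonds change.

How high is that barrier? The calculation finds a barrier that comes to 12.6 kcal/mol above the minimum at the reactant end of the path, in electronic energy at B3LYP-D3(BJ)/def2-SVP in the gas phase. Beside it stands a barrier that comes to 24.6 kcal/mol above the minimum at the reactant end of the path, in electronic energy at ωB97M-V/def2-TZVP//B3LYP-D3(BJ)/def2-SVP in the gas phase.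

And how far have the bonds come at that saddle point? Judged by how far the bond changes have come at the transition state, 47% on average (under 40% early, over 60% late), the transition state is central; the per cent of the stretch says where it lies on the way, which is another measure. At the transition state, C4-S8 is further along than C6-N3.

Next stop for C6-N3 and C4-S8, on the far side of the saddle point. The point at 97% of the stretch of the path in which the bonds change has an electronic energy at B3LYP-D3(BJ)/def2-SVP in the gas phase of 4.6 kcal/mol below the minimum at the reactant end of the path, with 1.56 Å for C6-N3 (bond order 0.90), 2.87 Å for C4-S8 (0.04). At 97% of that stretch the path is not yet at its end: the energy there lies 15.7 kcal/mol above the minimum at the product end of the path. The step has a -20.3 kcal/mol reaction energy between the minima at the two ends of the path, in electronic energy at B3LYP-D3(BJ)/def2-SVP in the gas phase. The def2-SVP basis is too small for the bonds of oxidised sulfur. This step's reaction energy is better taken from ωB97M-V/def2-TZVP, which on the same geometries gives -13.4 kcal/mol.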